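At the transition state of this step, how much of the new bond to nitrogen stands, and how much of the old bond to chlorine remains? The structures come first. The reaction as drawn is `[C@H]1(N(C)CC[N:6]([C@@H]2C(=O)NC(C2)=O)C)C(NC(=O)C1)=O.[CH3:1][Cl:3]>>[C@@H]1(N(CC[N+:6]([C@@H]2C(=O)NC(=O)C2)(C)[CH3:1])C)CC(NC1=O)=O.[Cl-:3]`. What happens here is a displacement of halide from an alkyl halide by a tertiary amine.

The substrate holds two rings of five atoms, and each ring carries two carbonyl groups with a ring nitrogen between them. It also holds two tertiary amine nitrogens, joined by a chain of two methylene groups. Only one of these is labelled: N6 bears a methyl group, a methylene group of that chain and a carbon of one ring. That ring carbon stands next to a carbonyl carbon. In the chloromethane, C1 bears three hydrogens and Cl3. Two bonds change: N6-C1 forms and C1-Cl3 breaks. In the product, N6 carries four carbon groups and a positive formal charge, and chloride stands apart.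

What has to be known? Reference lengths, to begin with. The chloromethane shows C1-Cl3 of length 1.79 Å at the start of the path, and the product shows an N6-C1 distance of 1.50 Å at the path's end. And at the saddle point? The optimised structure there has lengths of 1.94 Å for N6-C1 and 2.36 Å for C1-Cl3 in the transition structure. Do N6, C1 and Cl3 stand in line? The calculation yields N6-C1-Cl3 at 173° at the saddle point.

Can the two bonds be put on one scale? Here GFN2-xTB gave both the charges and the Wiberg bond orders. The saddle point has an N6-C1 bond order of 0.43 at the transition state beside a C1-Cl3 bond order of 0.48. Which partner gives electrons? On the charges, the substrate has given up charge at the saddle point, and the chloromethane has taken up charge at the saddle point.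

How high is this saddle point? For the energies, gas-phase electronic energy is meant, measured from the isolated molecules, where nothing else is named. The source of the energies and structures is a neural network potential, OrbMol v2. This step carries a barrier of 26.0 kcal/mol. The barrier rests on a single initial conformer. The potential approximates ωB97M-V/def2-TZVPD.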